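How high is the barrier to turning the acetyl group about its bond to nitrogen in this molecule? The drawing to read is `O1[C@H](n2cnc3c2n[c:7]([n:4]c3OC)[NH:5][C:2](=[O:6])[CH3:1])C[C@H]([C@@H]1O)O`. Coordinates and energies rest on OrbMol v2, which is a neural network potential. In the drawing, methyl carbon C1 and O6 both sit on carbonyl carbon C2, and C2 is bonded to N5, which carries H5 and the ring carbon C7. C7 belongs to a fused pair of aromatic rings and stands between N4 and a further ring nitrogen, and the moving part is the bond C2-N5. The step is a turn around the bond from carbon to nitrogen of an N-aryl amide. Before the turn H5 stands on the side of O6, and after the turn C7 does.

The forecaster took the form before the turn for the normally disfavoured cis amide and the form after it for the usual trans amide. It reasoned, however, that C7, flanked by ring nitrogens, upset that ordering: in the start form the methyl faced a bare nitrogen lone pair instead of a ring hydrogen, while in the end form O6 was pressed against the lone pair of N4. It therefore judged the energy gap small, with the end form slightly below the start. For the barrier it began from an ordinary secondary amide, which had to give up its nitrogen-to-carbonyl conjugation on turning. It then trimmed that figure, reasoning that the electron-poor fused ring already drew on N5, weakened the partial double bond and stabilised the twisted saddle point, where N5 pyramidalised and could still feed the ring. Starting from the slightly higher form trimmed it further. It also reckoned that the axis would lengthen at the transition state once conjugation was lost.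

The potential imitates ωB97M-V in def2-TZVPD. The calculation follows the path from the form before the turn, over the saddle point, to the form after the turn. Gas-phase electronic energy is meant, measured from the starting form. The answer to the question is a 12.0 kcal/mol barrier. The path was followed from one initial conformer. On the barrier the forecaster named 14.5 kcal/mol, which is 2.5 kcal/mol too high. The second minimum sits 3.1 kcal/mol above the first. That leaves a return barrier of 8.9 kcal/mol. The forecast of -1.0 kcal/mol for end minus start came out 4.1 kcal/mol too low.

The axis itself comes next. Before the turn C2-N5 is 1.39 Å, at the saddle point 1.45 Å, after the turn 1.39 Å. On the axis at the transition state the forecaster gave 1.44 Å, which is 0.01 Å too short. The angles around the axis trace the turn. The dihedral angle O6-C2-N5-H5 is about 0° before the turn, 77° in the transition state and about 170° after the turn. The torsion angle O6-C2-N5-C7 moves from about 180° through -61° in the transition structure to about 0°. At the transition state H5 and C7 straddle the carbonyl plane and lean toward O6. The remaining bonds of the acetyl group complete the picture. C2-O6 runs from 1.21 Å before the turn to 1.20 Å at the saddle point and to 1.21 Å after the turn. At the saddle point C2-C1 comes to 1.50 Å; it is 1.50 Å before the turn and 1.51 Å after the turn. The geometry at N5 comes last. The angle sum at N5 reads about 345° at the saddle point, against 360° before the turn and 360° after the turn. Only one of the two paths over the top was computed. The twist about C7-N5 (zero when flat) is about 5° before the turn, about 30° at the transition state and about 15° after the turn.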